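In `C[S@@:2](=O)[O:1][CH2:3][C:6]#[C:9]c1cccc(Cl)c1>>C[S@@:2](=O)(=[O:1])[C:9](c1cccc(Cl)c1)=[C:6]=[CH2:3]`, which bonds have to be made and which have to be broken?

As drawn, from left to right, this step is a [2,3] rearrangement of a propargyl sulfinate to an allenyl sulfone.

The bond to be made is C9-S2, and the bond to be broken is C3-O1. In the reactant, S2 carries a methyl group and a doubly bonded oxygen, and a single bond runs from it to O1. O1 is joined to C3, a methylene carbon with two hydrogens. C3 is attached to C6, and C6 is tied by a triple bond to C9, which bears a phenyl ring with a chlorine in the meta position. In the product, `[CH2:3]=[C:6]=[C:9](c1cccc(Cl)c1)[S:2](C)(=O)=[O:1]`, S2 is bonded to the methyl group, to C9 and to two doubly bonded oxygens, one of them O1. O1-S2 rises to a double bond. C9-C6 changes from a triple bond to a double bond, and C6-C3 rises to a double bond. C9, C6 and C3 now form a chain of two adjacent double bonds, with the methylene group at C3 as its end. At the saddle point, the reacting atoms S2, O1, C3, C6 and C9 form a ring of five atoms.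

The structures are the gas-phase ones throughout, and a solvent model is laid on them in single-point calculations; barriers are heights above the reactant at its lowest located minimum; all barriers rest on electronic energies from B3LYP-D3(BJ)/def2-SVP. For this step the calculation gives a barrier of 33.4 kcal/mol in the gas phase and of 30.7 kcal/mol in a conductor-like polarizable continuum model of acetonitrile; that makes a shift of -2.7 kcal/mol. With 79 steps of this class counted, the median of the shifts is -1.9 kcal/mol, and -3.1 kcal/mol to -1.3 kcal/mol is the span of eight in ten; this step is one of the counted; it lies within that span. If a further step of this class is in question, the estimate of the barrier in the conductor-like model of acetonitrile is the value in the gas phase less 1.9 kcal/mol, plus or minus 1.2 kcal/mol, the span's greatest distance from the median; such a margin leaves the continuum model's own error aside; with 1.2 kcal/mol of margin on 1.9 kcal/mol, eight cases of ten share the sign of the shift, while its size runs from -3.1 kcal/mol to -1.3 kcal/mol. For the step at hand, 33.4 kcal/mol less 1.9 kcal/mol gives 31.5 kcal/mol; the barrier computed in the conductor-like model of acetonitrile is 30.7 kcal/mol; the two lie 0.8 kcal/mol apart, inside the margin; without the 1.9 kcal/mol of the rule the gap is 2.7 kcal/mol. The def2-SVP basis is too small for the bonds of oxidised sulfur. This step's gas-phase barrier is better taken from ωB97M-V/def2-TZVP, which on the same geometries gives 27.9 kcal/mol.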